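Reading the groups off `c1ccc([C:8]#[N+:7][N-:3][C:5](c2cccnc2)=[O:4])cc1>>c1ccc(-[c:8]2[o:4][c:5](-c3cccnc3)[n:3][n:7]2)cc1`: a phenyl ring sits on C8, and a pyridine ring sits on C5, joined through a ring carbon with one further carbon between it and the ring nitrogen. As drawn, from left to right, this step is a ring closure of an N-acyl nitrile imine to a 1,3,4-oxadiazole.

C8 is bonded to the phenyl ring and, by a triple bond, to N7. N7 carries the formal plus charge and its neighbour N3 the formal minus charge. N3 is joined to C5 by a single bond. C5 is the carbonyl carbon, and O4 is its terminal oxygen, on a double bond, with no other partner. So the reactant is an open chain of five atoms, C8, N7, N3, C5 and O4, with a carbon at one end and an oxygen at the other. Neither C8 nor C5 carries a hydrogen, and no hydrogen moves in this step. No bond of the phenyl ring or the pyridine ring is among the changes.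

C8-O4 is the new bond, the one bond that forms, and it joins the two ends of the chain. Nothing breaks. The other three changes are changes of order. In a Kekulé drawing of the product, C5-O4 drops to a single bond, N3-C5 rises to a double bond, and C8-N7 goes from the triple bond of the reactant to a double bond. The formal charges on N7 and N3 are gone in the product. The product carries a new five-membered ring of two carbons, two nitrogens and one oxygen, its two carbons bearing the phenyl ring and the pyridine ring.

Counted from the reactant at its lowest located minimum: electronic energies, gas phase, geometries from B3LYP-D3(BJ)/def2-SVP throughout. This step's barrier is 6.5 kcal/mol at B3LYP-D3(BJ)/def2-SVP and 6.5 kcal/mol at B3LYP-D3(BJ)/def2-TZVP: it moves by 0.0 kcal/mol. For that change the class's median is -0.2 kcal/mol over 97 steps computed alike; eight of ten lie between -0.9 kcal/mol and -0.1 kcal/mol; this step lies over the upper end of that span. The class's median move, -0.2 kcal/mol, is small: what counts on a next step of this class computed alike is the allowance: the barrier at B3LYP-D3(BJ)/def2-SVP with the median added came within 0.7 kcal/mol of the barrier at B3LYP-D3(BJ)/def2-TZVP in eight of ten or more of these steps. This step's own sum, 6.3 kcal/mol, misses its barrier at B3LYP-D3(BJ)/def2-TZVP by 0.2 kcal/mol: within the allowance; the allowance is the longer of the span's two sides, so a step beyond the span's nearer end can still lie within the allowance; with nothing added the two barriers lie 0.0 kcal/mol apart; this step is one of the 97 steps counted.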